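`CC(=O)[N-:7]/[N+:5](C)=[N:1]/C.CC[C:9]#[C:6]C`

Five atoms make up the ring in which the bonds change at the saddle point: N1, N5 and N7 of the azimine, C6 and C9 of the alkyne, as the labels mark them in the reaction: `CC(=O)[N-:7]/[N+:5](C)=[N:1]/C.CC[C:9]#[C:6]C>>CC[C:9]1=[C:6](C)[N:1](C)[N:5](C)[N:7]1C(C)=O`

The step drawn here, read from left to right, is a 1,3-dipolar cycloaddition of an azimine to an alkyne.

What can be read off the structures? On the left, N7 carries the acetyl group and the negative charge, N5 carries a methyl group and the positive charge, and N1 carries a methyl group. In the alkyne, C6 carries a methyl group and C9 an ethyl group. Two bonds form, N1-C6 and N7-C9. N1-N5 drops to a single bond. C6-C9 is drawn triple on the left and double on the right.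

The saddle point and the minima on both sides were optimised at B3LYP-D3(BJ)/def2-SVP, and every other level is a single point on those structures. Two questions stay open. How high is the barrier at each level? How far does each of those barriers lie from the one at the level of the optimisation?

Throughout, barriers are counted from the separated molecules; unless something else is named they are given in electronic energy, in the gas phase, at B3LYP-D3(BJ)/def2-SVP. The optimised saddle point comes with a barrier in electronic energy above the separated molecules at B3LYP-D3(BJ)/def2-SVP in the gas phase that comes to 6.5 kcal/mol.

What do the single points give for this saddle point? The series opens with a barrier in electronic energy above the separated molecules at B3LYP/def2-SVP//B3LYP-D3(BJ)/def2-SVP in the gas phase that comes to 16.9 kcal/mol. A second basis set brings a barrier in electronic energy above the separated molecules at B3LYP-D3(BJ)/6-31G(d)//B3LYP-D3(BJ)/def2-SVP in the gas phase that comes to 6.1 kcal/mol. Next stands a barrier in electronic energy above the separated molecules at ωB97X-D/def2-SVP//B3LYP-D3(BJ)/def2-SVP in the gas phase that comes to 9.8 kcal/mol. The following single point brings a barrier in electronic energy above the separated molecules at ωB97X-D/def2-TZVP//B3LYP-D3(BJ)/def2-SVP in the gas phase that comes to 15.2 kcal/mol. The series closes with a barrier in electronic energy above the separated molecules at ωB97M-V/def2-TZVP//B3LYP-D3(BJ)/def2-SVP in the gas phase that comes to 12.9 kcal/mol.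

And the two ends of the step? The optimised structures give a reaction energy of -66.4 kcal/mol in electronic energy between the separate, relaxed molecules of the two sides at B3LYP-D3(BJ)/def2-SVP in the gas phase. The single points open with a reaction energy of -55.7 kcal/mol in electronic energy between the separate, relaxed molecules of the two sides at B3LYP/def2-SVP//B3LYP-D3(BJ)/def2-SVP in the gas phase and a reaction energy of -65.2 kcal/mol in electronic energy between the separate, relaxed molecules of the two sides at B3LYP-D3(BJ)/6-31G(d)//B3LYP-D3(BJ)/def2-SVP in the gas phase. Next stand a reaction energy of -73.6 kcal/mol in electronic energy between the separate, relaxed molecules of the two sides at ωB97X-D/def2-SVP//B3LYP-D3(BJ)/def2-SVP in the gas phase and a reaction energy of -63.7 kcal/mol in electronic energy between the separate, relaxed molecules of the two sides at ωB97X-D/def2-TZVP//B3LYP-D3(BJ)/def2-SVP in the gas phase. The series ends on a reaction energy of -65.3 kcal/mol in electronic energy between the separate, relaxed molecules of the two sides at ωB97M-V/def2-TZVP//B3LYP-D3(BJ)/def2-SVP in the gas phase.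

That leaves the distance of each barrier from the level of the optimisation, taken in the same order. To begin with, in electronic energy in the gas phase, the change from B3LYP-D3(BJ)/def2-SVP to B3LYP/def2-SVP//B3LYP-D3(BJ)/def2-SVP raises the barrier, counted from the separated molecules, by 10.4 kcal/mol. For the second basis set, in electronic energy in the gas phase, the change from B3LYP-D3(BJ)/def2-SVP to B3LYP-D3(BJ)/6-31G(d)//B3LYP-D3(BJ)/def2-SVP moves the barrier, counted from the separated molecules, by 0.4 kcal/mol, which counts as about the same. Then, in electronic energy in the gas phase, the change from B3LYP-D3(BJ)/def2-SVP to ωB97X-D/def2-SVP//B3LYP-D3(BJ)/def2-SVP raises the barrier, counted from the separated molecules, by 3.2 kcal/mol. The following entry in the series is this: in electronic energy in the gas phase, the change from B3LYP-D3(BJ)/def2-SVP to ωB97X-D/def2-TZVP//B3LYP-D3(BJ)/def2-SVP raises the barrier, counted from the separated molecules, by 8.7 kcal/mol. Finally, in electronic energy in the gas phase, the change from B3LYP-D3(BJ)/def2-SVP to ωB97M-V/def2-TZVP//B3LYP-D3(BJ)/def2-SVP raises the barrier, counted from the separated molecules, by 6.3 kcal/mol.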